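Start with what sits around the reacting atoms. In `O=[C:5]=[C:1](Cl)Cl`, C1 carries two chlorines and is double-bonded to C5, and C5 in turn carries a doubly bonded oxygen. In `CCC[CH:3]=[O:6]`, C3 carries a hydrogen and a propyl chain, and it is double-bonded to O6. What has to happen to reach `CCC[C@H:3]1[O:6][C:5](=O)[C:1]1(Cl)Cl`? Two bonds form, C1-C3 and C5-O6. C1-C5 drops to a single bond, and C3-O6 drops to a single bond. The chlorines and the propyl chain stay on the carbons that carried them. The product holds a four-membered ring.

What would you expect from these structures alone? The forecaster reasoned that C5 should be strongly electrophilic. The chlorines on C1 were expected to pull electron density away from C5 and to stabilize negative charge on C1. The forecaster thought that the lone pair of O6 would reach C5 to begin with. C3 would then swing onto C1 to close the ring, but only once that polar contact had advanced. The forecaster pictured a single transition state, and it expected a path in two stages. The forecaster judged that the transition state should be central, with the ring still open there. And how high should the climb be? The forecaster argued that the polar contact should be not very demanding, while the twist that brings C3 over C1 should cost energy.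

Now walk along the path itself, from the reactant end. What follows is electronic energy at B3LYP-D3(BJ)/def2-SVP in the gas phase wherever nothing else is named, with each barrier counted from the complex of the two partners. By bond order is meant the Wiberg bond order in the IAO basis.

Keep your eye on the two new contacts, C1-C3 and C5-O6, and on the energy beside them. Take a computed point on the way up: 24% into the stretch of the path in which the bonds change, the electronic energy at B3LYP-D3(BJ)/def2-SVP in the gas phase stands at 18.7 kcal/mol above the complex of the two partners; C1-C3 is 2.77 Å long (bond order 0.03), C5-O6 is 1.81 Å long (0.35).

Next comes the top of the climb. Where does the transition state lie? The transition state comes at 37% of the stretch of the path in which the bonds change. The blind forecast that the transition state would be central holds: judged by how far the bond changes have come, the transition state is central.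

And how high is that top? In the calculation, the climb comes out as a barrier of 22.6 kcal/mol in electronic energy above the complex of the two partners at B3LYP-D3(BJ)/def2-SVP in the gas phase. Beside it stands a barrier of 24.7 kcal/mol in electronic energy above the complex of the two partners at ωB97M-V/def2-TZVP//B3LYP-D3(BJ)/def2-SVP in the gas phase. Turning to the height, the blind forecast of 17.0 kcal/mol for the barrier in electronic energy above the complex of the two partners at B3LYP-D3(BJ)/def2-SVP in the gas phase came out 5.6 kcal/mol too low.

Do the two new bonds change together or one after the other? C5-O6 is half changed at 32% of the stretch of the path in which the bonds change, and C1-C3 is half changed at 55% of that stretch. At the transition state, C5-O6 is further along than C1-C3. Now the sequence. The blind forecast that C5-O6 would change before C1-C3 along the path has the numbers leaning in its favor: they put C5-O6 ahead, though not by enough on every measure for a firm call.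

Follow the same two contacts to the product end of the stretch. 99% into the stretch of the path in which the bonds change, the electronic energy at B3LYP-D3(BJ)/def2-SVP in the gas phase stands at 11.3 kcal/mol below the complex of the two partners; C1-C3 is 1.63 Å long (bond order 0.90), C5-O6 is 1.37 Å long (1.01).

What shape does the whole path have? The blind forecast that the path would run in two stages does not hold: the path has a single stage.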